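A: Here is the step as drawn: `C[C@H:5]([CH:6]=[CH2:1])[CH2:2][C:8](C(F)(F)F)=[CH2:3]>>C/[CH:5]=[CH:6]\[CH2:1][CH2:3][C:8](C(F)(F)F)=[CH2:2]`. A methyl group sits on C5, and a trifluoromethyl group sits on C8.

B: Which bonds have to change?

A: C1-C3 forms and C5-C2 breaks. C6-C5 rises to a double bond, C2-C8 rises to a double bond, C1-C6 drops to a single bond, and C8-C3 drops to a single bond.

A: The step drawn here, read from left to right, is a Cope rearrangement.

B: What would one expect for the climb, judging from those two groups?

A: The forecaster reasoned that the methyl group on the breaking bond would ease the climb slightly. It expected the trifluoromethyl group to have little net effect.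

B: And for the overall energy change?

A: The forecaster expected a downhill step, since the carbon bearing the methyl group would end up in a more substituted alkene. It thought the alkene geometry of the product would be less favourable and would trim that gain.

B: What does the calculation say on the climb?

A: The level is ωB97M-V/def2-TZVP//B3LYP-D3(BJ)/def2-SVP in the gas phase, the energies are given in electronic energy and a barrier is counted from the reactant at its lowest located minimum, unless something else is named. Here the step needs a barrier of 36.6 kcal/mol above the reactant at its lowest located minimum, in electronic energy at ωB97M-V/def2-TZVP//B3LYP-D3(BJ)/def2-SVP in the gas phase. The blind forecast of 32.0 kcal/mol for the barrier in electronic energy above the reactant at its lowest located minimum at ωB97M-V/def2-TZVP//B3LYP-D3(BJ)/def2-SVP in the gas phase came out 4.6 kcal/mol too low.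

B: That is the bare electronic energy. What comes with zero-point energy?

A: That term gives a barrier of 36.0 kcal/mol above the reactant at its lowest located minimum, in electronic energy with zero-point energy at ωB97M-V/def2-TZVP//B3LYP-D3(BJ)/def2-SVP in the gas phase.

B: Enthalpy next?

A: Enthalpy gives a barrier of 35.3 kcal/mol above the reactant at its lowest located minimum, in enthalpy at ωB97M-V/def2-TZVP//B3LYP-D3(BJ)/def2-SVP in the gas phase.

B: And free energy?

A: The harmonic treatment gives a barrier of 37.9 kcal/mol above the reactant at its lowest located minimum, in free energy (harmonic, 1 atm) at ωB97M-V/def2-TZVP//B3LYP-D3(BJ)/def2-SVP in the gas phase.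

B: How does the other treatment handle soft vibrations?

A: The treatment of low modes after Grimme gives each vibration an entropy between that of a harmonic oscillator and that of a free rotor, the softer the vibration the closer to the rotor, while zero-point energy and enthalpy stay harmonic. It gives a barrier of 37.1 kcal/mol above the reactant at its lowest located minimum, in free energy (low modes after Grimme, 1 atm) at ωB97M-V/def2-TZVP//B3LYP-D3(BJ)/def2-SVP in the gas phase.

B: What does the standard state do?

A: Moving to the other standard state gives a barrier of 37.9 kcal/mol above the reactant at its lowest located minimum, in free energy (harmonic, 1 M) at ωB97M-V/def2-TZVP//B3LYP-D3(BJ)/def2-SVP in the gas phase, and with low modes after Grimme a barrier of 37.1 kcal/mol above the reactant at its lowest located minimum, in free energy (low modes after Grimme, 1 M) at ωB97M-V/def2-TZVP//B3LYP-D3(BJ)/def2-SVP in the gas phase.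

B: What do other levels make of the same geometries?

A: With the saddle point and the minima on both sides kept as optimised at B3LYP-D3(BJ)/def2-SVP, the barrier in electronic energy above the reactant at its lowest located minimum in the gas phase comes to 30.6 kcal/mol at B3LYP-D3(BJ)/def2-SVP, 33.1 kcal/mol at M06-2X/6-31G(d), 36.1 kcal/mol at ωB97X-D/def2-SVP and 36.6 kcal/mol at ωB97M-V/def2-TZVP.

B: And measured against the level that made those geometries?

A: Set against B3LYP-D3(BJ)/def2-SVP, M06-2X/6-31G(d)//B3LYP-D3(BJ)/def2-SVP raises the barrier, counted from the reactant at its lowest located minimum, by 2.5 kcal/mol; both barriers are in electronic energy in the gas phase. Set against B3LYP-D3(BJ)/def2-SVP, ωB97X-D/def2-SVP//B3LYP-D3(BJ)/def2-SVP raises the barrier, counted from the reactant at its lowest located minimum, by 5.5 kcal/mol; both barriers are in electronic energy in the gas phase.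

B: Where does the step lead?

A: The path has a reaction energy of -4.7 kcal/mol between the minima at the two ends of the path, in electronic energy at B3LYP-D3(BJ)/def2-SVP in the gas phase. The step shows a reaction energy of -3.9 kcal/mol between the minima at the two ends of the path, in electronic energy at ωB97M-V/def2-TZVP//B3LYP-D3(BJ)/def2-SVP in the gas phase. The calculation also has a reaction energy of -0.9 kcal/mol between the reactant and the product, each at its lowest located minimum, in electronic energy at ωB97M-V/def2-TZVP//B3LYP-D3(BJ)/def2-SVP in the gas phase. The blind forecast of -3.0 kcal/mol for the reaction energy in electronic energy between the reactant and the product, each at its lowest located minimum at ωB97M-V/def2-TZVP//B3LYP-D3(BJ)/def2-SVP in the gas phase came out 2.1 kcal/mol too low.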